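Start with the groups on and next to the reacting atoms in `[OH+]=C([CH:1]=[CH2:5])/[C:7](F)=[CH:4]/C(F)(F)F>>OC1=[C:7](F)[C@H:4](C(F)(F)F)[CH2:5][CH+:1]1`. The step drawn here, read from left to right, is a Nazarov cyclisation. The starting material, `[CH2:5]=[CH:1]C(=[OH+])/[C:7](F)=[CH:4]/C(F)(F)F`, is a protonated ketone. Its central carbon is double-bonded to an oxygen that carries one hydrogen and the formal positive charge, and it holds two alkene arms. One arm is a plain vinyl group: C1 is attached to the central carbon and bears one hydrogen, and C5 is the methylene end, with no substituent on it. The other arm is the decorated one. C7 is attached to the central carbon and bears a fluorine, while C4, the outer end of that arm, bears one hydrogen and a trifluoromethyl group. Read along the chain, the order is C5, C1, the central carbon, C7, C4, with C5 and C4 as the two ends, so a bond between those ends closes a ring. C5-C4 forms, and it is the one new bond between carbons. C5-C1 drops to a single bond. C7-C4 drops to a single bond. The product, `OC1=[C:7](F)[C@H:4](C(F)(F)F)[CH2:5][CH+:1]1`, is a five-membered ring of carbons. The central carbon of the starting material now bears a hydroxyl group and a new double bond to C7, which keeps its fluorine. C4 is a ring carbon drawn with a defined configuration, holding its hydrogen and the trifluoromethyl group, and C5 is a ring methylene. The formal positive charge stands on C1. Both barriers are electronic energies in the gas phase, counted from the reactant at its lowest located minimum, on geometries from B3LYP-D3(BJ)/def2-SVP. This step's barrier is 19.7 kcal/mol at B3LYP-D3(BJ)/def2-SVP and 19.4 kcal/mol at B3LYP-D3(BJ)/def2-TZVP: it moves by -0.3 kcal/mol. The class's own record, 130 steps computed alike: a median move of -0.4 kcal/mol, eight of ten from -1.5 kcal/mol to +0.2 kcal/mol: this step lies inside that span. A small median move, -0.4 kcal/mol: what counts on a next step of this class computed alike is the allowance, 1.1 kcal/mol around the barrier at B3LYP-D3(BJ)/def2-SVP with the median added: it held in eight of ten or more of these steps. For this step the sum is 19.3 kcal/mol and the barrier at B3LYP-D3(BJ)/def2-TZVP 19.4 kcal/mol: 0.1 kcal/mol apart, within the allowance; taken as it is, the barrier at B3LYP-D3(BJ)/def2-SVP misses that at B3LYP-D3(BJ)/def2-TZVP by 0.3 kcal/mol; this step is one of the 130 steps counted.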